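`FC=[C:5]=[O:2].O=[C:8]=[CH:1]C(F)(F)F`

The trifluoromethyl group sits directly on C1, the end carbon of trifluoromethylketene, `O=[C:8]=[CH:1]C(F)(F)F`. C1 also bears one hydrogen atom and is doubly bonded to C8. C8 is the central carbon of that ketene: it has C1 on one side, a doubly bonded oxygen atom on the other, and no substituent of its own. In the partner, fluoroketene, `[O:2]=[C:5]=CF`, the fluorine atom stands one atom away from the reacting carbon. It shares the unlabelled end carbon with a hydrogen atom, and that end carbon is doubly bonded to C5. C5 is the central carbon of fluoroketene, and its other double bond goes to O2, which carries nothing else.

Each molecule brings two reacting atoms: C1 and C8 from trifluoromethylketene, C5 and O2 from fluoroketene. In this step, C1-C5 forms between the end carbon of trifluoromethylketene and the central carbon of fluoroketene, C8-O2 forms between the central carbon of trifluoromethylketene and the oxygen atom of fluoroketene, and C1-C8 and C5-O2 each drop to a single bond.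

The product, `O=[C:8]1[O:2]/[C:5](=C\F)[C@H:1]1C(F)(F)F`, contains a four-membered ring with one oxygen atom in it. Going round that ring, one meets C8, O2, C5 and C1. The oxygen atom that was doubly bonded to C8 stays outside the ring as a carbonyl oxygen, so C8 is now a carbonyl carbon joined to O2 and C1. C5 keeps its double bond to the end carbon of the former fluoroketene, which now stands outside the ring and still bears its fluorine and hydrogen atoms. The trifluoromethyl group and the hydrogen atom remain on C1, which is now a ring carbon and a stereocentre.

For this reaction's class there is a card, counted over 35 reactions that we computed ourselves; as drawn, each is a [2+2] cycloaddition of two ketenes to a 4-alkylidene beta-lactone (the diketene type), and each has a path that joins its two ends; all of them pair two monosubstituted ketenes, have an acceptor group, an alkyl group or a group bound through O, N, S or Se as their varied group, and have 11 to 14 non-hydrogen atoms in all. A barrier counts from the separated molecules; all energies are electronic, at ωB97M-V/def2-TZVP//B3LYP-D3(BJ)/def2-SVP in the gas phase. Eight of ten barriers of the card lie between 11.2 kcal/mol and 25.5 kcal/mol; the median is 18.5 kcal/mol. Tried on its own members, each left out in turn, the median of the others misses the calculated barrier by 4.8 kcal/mol on the mean; 26% of these estimates lie within two kcal/mol. This reaction's own estimate, made without it, is 18.7 kcal/mol. The barrier from the calculation itself is 18.5 kcal/mol. This barrier lies inside the span in which eight of ten of the card's barriers lie. The estimate came out 0.2 kcal/mol too high, a miss smaller than the card's mean error of 4.8 kcal/mol. At the saddle point, C1-C5: between 1.63 Å and 1.89 Å in eight of ten of the card's reactions, 1.72 Å by the card's estimate, 1.65 Å in the calculation; C8-O2: between 2.35 Å and 2.48 Å in eight of ten of the card's reactions, 2.41 Å by the card's estimate, 2.48 Å in the calculation. The saddle point is central, judged by how far the bond changes have come.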